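We start from what is drawn on the board: `CCC[C:6](=[O:3])[CH:10]=[C:1]=[O:9].CO[C:5]#[CH:7]>>CCC[c:6]1[o:3][c:5](OC)[cH:7][c:1](=[O:9])[cH:10]1`. A propyl chain sits on C6, and C6 carries the carbonyl oxygen O3. C10 joins C6 to the ketene carbon C1, and C1 bears O9. On the alkyne the methoxy group sits on C5, while C7 is the terminal carbon with its hydrogen. As drawn, from left to right, this step is a [4+2] cycloaddition of an alpha-oxoketene with an alkyne to a 4H-pyran-4-one. The new bonds are O3-C5 and C1-C7, so C5 ends up carrying both the ring oxygen O3 and the methoxy group. The drawn product has a six-membered ring, and O9 stays on C1 as its carbonyl oxygen.

What should we look for? From the structures one would expect C1 to be the most electrophilic site of the ketene. The forecaster reasoned that the methoxy group would push electron density onto C7. The forecaster also reasoned that C5 could stabilize positive charge. It concluded that C7 would attack C1 as the first event. The forecaster pictured positive character building at C5 and the lone pair of O3 then closing the ring. So C1-C7 should change first while O3-C5 should lag. The path was thought to run in two stages through a single saddle point. With partners this well matched, the barrier should be low and the transition state should come early.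

Now we walk along the path. Unless something else is named, an energy here is an electronic energy at B3LYP-D3(BJ)/def2-SVP in the gas phase, and a barrier is counted from the complex of the two partners. The bond orders are of Wiberg's kind, in the IAO basis and the charges are IAO charges. Where does the transition state lie? The transition state lies at 19% of the stretch of the path in which the bonds change. Turning to the atoms C1 and C7, and to O3 and C5, at 19% of the stretch of the path in which the bonds change the electronic energy at B3LYP-D3(BJ)/def2-SVP in the gas phase is 11.8 kcal/mol above the complex of the two partners, with O3-C5 at 2.64 Å (bond order 0.03), C1-C7 at 2.09 Å (0.32). The climb to this saddle point comes out as a barrier in electronic energy above the complex of the two partners at ωB97M-V/def2-TZVP//B3LYP-D3(BJ)/def2-SVP in the gas phase that comes to 17.2 kcal/mol. The path itself has a barrier in electronic energy above the complex of the two partners at B3LYP-D3(BJ)/def2-SVP in the gas phase that comes to 11.8 kcal/mol. The blind forecast of 12.0 kcal/mol for the barrier in electronic energy above the complex of the two partners at B3LYP-D3(BJ)/def2-SVP in the gas phase came out 0.2 kcal/mol too high, which counts as a hit. As to the place of the saddle point, the blind forecast that the transition state would be early holds: judged by how far the bond changes have come at the transition state, 16% on average (under 40% early, over 60% late), the transition state is early; the per cent of the stretch says where it lies on the way, which is another measure.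

Do C1-C7 and O3-C5 change together or one after the other? The blind forecast that C1-C7 would change before O3-C5 along the path holds: along the path O3-C5 lags behind C1-C7. C1-C7 reaches half of its change at 31% of the stretch of the path in which the bonds change, and O3-C5 reaches half of its change at 71% of that stretch. The blind forecast that the path would run in two stages does not hold: the path has a single stage.

Going on along the path, we keep our eyes on O3-C5 and C1-C7, and at 99% of the stretch of the path in which the bonds change the electronic energy at B3LYP-D3(BJ)/def2-SVP in the gas phase is 44.8 kcal/mol below the complex of the two partners, with O3-C5 at 1.45 Å (bond order 0.97), C1-C7 at 1.47 Å (1.07). The point at 99% of that stretch is not the path's end: its energy stands 21.0 kcal/mol above the minimum at the product end of the path. The step as a whole has a reaction energy in electronic energy between the minima at the two ends of the path at B3LYP-D3(BJ)/def2-SVP in the gas phase that comes to -65.8 kcal/mol.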